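Notes to self on the ring opening `[H]/N=N/[C:2]12C[N:1]1[C:9](C)=[N:3]2>>[H]/N=N/[C:2]1=[N:3][C:9](C)=[N:1]C1`.

Start with what the drawing shows. The reactant `[H]/N=N/[C:2]12C[N:1]1[C:9](C)=[N:3]2` is a bicycle. A three-membered ring is made of C2, a methylene carbon and N1. A four-membered ring is made of C2, N1, C9 and N3. The two rings share the C2-N1 bond. C2 also carries the diazenyl group outside both rings, and C9 carries a methyl group. In the reactant C9 is drawn with a double bond to N3 and a single bond to N1.

Now the bonds. C2-N1 breaks, and that is the only bond cleaved. C2-N3 rises to a double bond, C9-N3 drops to a single bond, and C9-N1 rises to a double bond. What remains is the five-membered ring of the product `[H]/N=N/[C:2]1=[N:3][C:9](C)=[N:1]C1`, with the methylene carbon still joining C2 and N1. The diazenyl group now sits next to the new double bond at C2.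

What would one guess from the structures alone? The forecaster reasoned that the shared bond carries the burden of both small rings and should be the weakest link in the molecule. It reasoned that opening it should release a great deal of energy, so the transition state should look like the reactant. The forecaster thought the lone pair on N1 and the growing imine character at C2 would be stabilised as soon as the central bond lengthens, so the climb should be low. The forecaster pictured the motion as one bond stretching while the ring flattens, so no resting place along the way was expected.

Two conventions, then the path itself. For the energies, barriers are counted from the minimum at the reactant end of the path; unless something else is named they are given in electronic energy, in the gas phase, at B3LYP-D3(BJ)/def2-SVP. For the bonding, the bond orders are of Wiberg's kind, in the IAO basis.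

The thing to watch is the shared bond, starting near the reactant end: 8% into the stretch of the path in which the bonds change, the electronic energy at B3LYP-D3(BJ)/def2-SVP in the gas phase stands at 8.4 kcal/mol above the minimum at the reactant end of the path; C2-N1 is 1.57 Å long (bond order 0.81).

Where does the top of the hill sit on this stretch? The transition state comes at 73% of the stretch of the path in which the bonds change. On its position, the blind forecast that the transition state would be early does not hold: judged by how far the bond changes have come, the transition state is late.

The climb itself comes out as a barrier of 16.0 kcal/mol in electronic energy above the minimum at the reactant end of the path at B3LYP-D3(BJ)/def2-SVP in the gas phase. Single points on the same geometries give a barrier of 18.2 kcal/mol in electronic energy above the minimum at the reactant end of the path at ωB97M-V/def2-TZVP//B3LYP-D3(BJ)/def2-SVP in the gas phase. As for the height, the blind forecast of 13.0 kcal/mol for the barrier in electronic energy above the minimum at the reactant end of the path at B3LYP-D3(BJ)/def2-SVP in the gas phase came out 3.0 kcal/mol too low.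

Next look at the same bond close to the product end of the stretch: 96% into the stretch of the path in which the bonds change, the electronic energy at B3LYP-D3(BJ)/def2-SVP in the gas phase stands at 12.8 kcal/mol above the minimum at the reactant end of the path; C2-N1 is 2.04 Å long (bond order 0.17).

Last item, the profile as a whole. The blind forecast that the path would run in one stage holds: the path has a single stage.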